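I start with what is drawn. In `C/[N:1]=[CH:2]/c1cc(F)cc(F)c1` a methyl group sits on N1. C2 bears one hydrogen and a phenyl ring with two fluorines on it. N1 and C2 are joined by a double bond. In `[BH3-:3][NH3+:5]` B3 and N5 are bonded to each other, and each carries three hydrogens. H3 is one of those on B3, and H5 is one of those on N5. B3 has a formal negative charge, N5 a formal positive one.

Now the bookkeeping. H3 goes to C2, so H3-C2 forms and B3-H3 breaks. H5 goes to N1, so H5-N1 forms and H5-N5 breaks. C2-N1 drops to a single bond. That leaves `C[NH:1][CH2:2]c1cc(F)cc(F)c1`, with the methyl group and the former H5 on N1 and the ring and two hydrogens on C2, beside `BN`. Both hydrogens change partners in the same step.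

The saddle point and the minima on both sides were optimised at B3LYP-D3(BJ)/def2-SVP. Every other level here is a single point on those geometries. My questions are plain. How high is the barrier at the geometry's own level? What does each other level give for this one saddle point? What happens to the reaction energy? How far does each barrier sit from the geometry's own value?

What follows is electronic energy at B3LYP-D3(BJ)/def2-SVP in the gas phase wherever nothing else is named, with each barrier counted from the separated molecules. My starting number is a 6.9 kcal/mol barrier in electronic energy above the separated molecules at B3LYP-D3(BJ)/def2-SVP in the gas phase. Keeping the method and changing the basis set, I note a 9.5 kcal/mol barrier in electronic energy above the separated molecules at B3LYP-D3(BJ)/6-31G(d)//B3LYP-D3(BJ)/def2-SVP in the gas phase. Changing the basis set once again, I note an 11.1 kcal/mol barrier in electronic energy above the separated molecules at B3LYP-D3(BJ)/def2-TZVP//B3LYP-D3(BJ)/def2-SVP in the gas phase. Keeping that basis set and changing the method, I write down a 7.9 kcal/mol barrier in electronic energy above the separated molecules at PBE0-D3(BJ)/def2-TZVP//B3LYP-D3(BJ)/def2-SVP in the gas phase. Changing both, I write down an 11.5 kcal/mol barrier in electronic energy above the separated molecules at M06-2X/6-31G(d)//B3LYP-D3(BJ)/def2-SVP in the gas phase.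

Now the reaction energies, one side of the step against the other. For the geometry's own level I take a reaction energy in electronic energy between the separate, relaxed molecules of the two sides at B3LYP-D3(BJ)/def2-SVP in the gas phase that comes to -24.5 kcal/mol. The next single point brings a reaction energy in electronic energy between the separate, relaxed molecules of the two sides at B3LYP-D3(BJ)/6-31G(d)//B3LYP-D3(BJ)/def2-SVP in the gas phase that comes to -22.3 kcal/mol. Then comes a reaction energy in electronic energy between the separate, relaxed molecules of the two sides at B3LYP-D3(BJ)/def2-TZVP//B3LYP-D3(BJ)/def2-SVP in the gas phase that comes to -24.0 kcal/mol. After that I have a reaction energy in electronic energy between the separate, relaxed molecules of the two sides at PBE0-D3(BJ)/def2-TZVP//B3LYP-D3(BJ)/def2-SVP in the gas phase that comes to -24.8 kcal/mol. The final entry is a reaction energy in electronic energy between the separate, relaxed molecules of the two sides at M06-2X/6-31G(d)//B3LYP-D3(BJ)/def2-SVP in the gas phase that comes to -25.0 kcal/mol.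

That leaves the last question, and I keep the same order of levels. For the first single point, in electronic energy in the gas phase, the change from B3LYP-D3(BJ)/def2-SVP to B3LYP-D3(BJ)/6-31G(d)//B3LYP-D3(BJ)/def2-SVP raises the barrier, counted from the separated molecules, by 2.6 kcal/mol. For the second, in electronic energy in the gas phase, the change from B3LYP-D3(BJ)/def2-SVP to B3LYP-D3(BJ)/def2-TZVP//B3LYP-D3(BJ)/def2-SVP raises the barrier, counted from the separated molecules, by 4.2 kcal/mol. For the third, in electronic energy in the gas phase, the change from B3LYP-D3(BJ)/def2-SVP to PBE0-D3(BJ)/def2-TZVP//B3LYP-D3(BJ)/def2-SVP moves the barrier, counted from the separated molecules, by 1.0 kcal/mol, which counts as about the same. For the fourth, in electronic energy in the gas phase, the change from B3LYP-D3(BJ)/def2-SVP to M06-2X/6-31G(d)//B3LYP-D3(BJ)/def2-SVP raises the barrier, counted from the separated molecules, by 4.5 kcal/mol.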